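Which molecules meet in the step `[CH:2]#[N+:5][CH2-:6].C[C:4](C)=[N:3]C(F)(F)F>>C[C:4]1(C)[CH:2]=[N:5][CH2:6][N:3]1C(F)(F)F`, what do they give, and which bonds are new on the product side?

The answer starts at the reacting atoms of the two molecules on the left. In the nitrile ylide `[CH:2]#[N+:5][CH2-:6]`, C2 is the end that bears one hydrogen and C6 is the methylene end; a triple bond ties C2 to N5, N5 carries a formal positive charge and C6 a formal negative charge. In the imine `C[C:4](C)=[N:3]C(F)(F)F`, C4 bears two methyl groups, N3 bears a trifluoromethyl group, and C4 and N3 share the double bond. The step drawn here, read from left to right, is a 1,3-dipolar cycloaddition of a nitrile ylide to an imine.

On the product side stands one molecule, `C[C:4]1(C)[CH:2]=[N:5][CH2:6][N:3]1C(F)(F)F`, a five-membered ring with two nitrogen atoms. Two bonds form: C2-C4 joins the hydrogen-bearing end of the ylide to the carbon with the two methyl groups, and C6-N3 joins the methylene end to the nitrogen with the trifluoromethyl group. C4-N3 drops to a single bond. The drawing shows no pair of bonded atoms coming apart. A double bond now ties C2 to N5. The formal charges on N5 and C6 are gone, and the product is drawn neutral.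

Each reaction energy is the difference between the separate, relaxed molecules of the two sides: what the product side has, less what the reactant side has; the geometries, the harmonic frequencies and the energies all come from one level, B3LYP-D3(BJ)/def2-SVP in the gas phase; throughout this class two molecules become one. In electronic energy the reaction energy is -63.1 kcal/mol, with zero-point energy -56.7 kcal/mol: this step's correction comes to +6.4 kcal/mol. Joining two molecules into one turns part of their free motion into vibrations; each vibration holds zero-point energy even at absolute zero, and the product side carries more of that energy. Over 22,029 computed steps of every class in which two molecules become one (up to 28 non-hydrogen atoms), around a median of +4.5 kcal/mol, four in five of the corrections lie from +3.4 kcal/mol to +5.6 kcal/mol; a step of an unknown class can go by this: add 4.5 kcal/mol to its electronic reaction energy, give or take 1.1 kcal/mol. That margin comes from the classes counted, most of them cycloadditions, and holds less often outside them. In this one class 45 steps are counted: median correction +5.9 kcal/mol, four fifths of them between +5.7 kcal/mol and +6.5 kcal/mol; this step's own correction lies inside that range. For a further step of the class: add 5.9 kcal/mol to its electronic reaction energy to obtain the one with zero-point energy; margin 0.6 kcal/mol (how far that range reaches from its median); neither margin says how accurate a reaction energy is at this level: each measures the spread of the correction. The coarser rule, worked on this step, gives -58.6 kcal/mol where the calculation has -56.7 kcal/mol: 1.9 kcal/mol apart, outside the coarser rule's margin of 1.1 kcal/mol. With the class's median instead, -63.1 kcal/mol plus 5.9 kcal/mol makes -57.2 kcal/mol, 0.5 kcal/mol away from the computed -56.7 kcal/mol, inside the class's margin of 0.6 kcal/mol; on this step the class's rule is the closer of the two.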